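In the reaction as drawn, `C1CC1[C:3]([CH:5]=[CH2:1])=[CH2:6].O=C[C:7](Br)=[CH2:8]>>O=C[C@@:7]1(Br)[CH2:1][CH:5]=[C:3](C2CC2)[CH2:6][CH2:8]1`, the substituents stand on two of the reacting carbons: a cyclopropyl ring on C3 of the diene, and a bromine atom and a formyl group, both on C7 of the alkene. The first molecule is a butadiene chain running C1, C5, C3, C6, with the cyclopropyl ring on the inner carbon C3. The other inner carbon, C5, carries one hydrogen. Both ends of this chain, C1 and C6, are unsubstituted methylene carbons. The second molecule is propenal with bromine on its central carbon: C7 holds the bromine atom and the formyl group, and its double-bond partner C8 is a bare methylene carbon. Two bonds form between the molecules. The new bond C1-C7 joins one diene end to the carbon with the bromine atom and the formyl group, and the new bond C6-C8 joins the other diene end to the methylene carbon of the alkene. C1-C5, C3-C6 and C7-C8 each drop to a single bond, while C5-C3 rises to a double bond. The new ring has six atoms, and C7 now bears the bromine atom, the formyl group and two ring carbons.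

This reaction's class has a card (a summary in numbers, counted over reactions of one class), which rests on 42 reactions of our own computing; each is, as drawn, a Diels-Alder reaction; they all pair a 2-substituted open-chain diene with a 1,1-disubstituted alkene; for each the path counted is the one that puts the dienophile's carbonyl, cyano or nitro group endo (under the diene, towards its two inner carbons) and places the carbon that bears it 1,4 to the diene's substituted carbon on the new ring. Measured from the separated molecules, every barrier here is an electronic energy at ωB97M-V/def2-TZVP//B3LYP-D3(BJ)/def2-SVP in the gas phase. The card's median barrier is 16.1 kcal/mol, and eight of ten of its barriers lie between 12.9 kcal/mol and 18.7 kcal/mol. The card checks itself: one member is left out and estimated by the median of the rest, and so each in turn; the mean miss is 1.8 kcal/mol, and 60% of the members are met within two kcal/mol. Without this reaction in the count the card's median, its estimate, is 16.2 kcal/mol. Computed for this reaction itself, the barrier is 12.2 kcal/mol. The range of eight in ten of the card's barriers has this one under its lower end. The estimate is 4.0 kcal/mol too high; this miss is larger than the card's mean error, 1.8 kcal/mol. At the saddle point, C1-C7 spans 2.52 Å to 2.87 Å over the card's middle eight tenths, is estimated at 2.69 Å and calculated at 2.78 Å; C6-C8 spans 1.97 Å to 2.08 Å over the card's middle eight tenths, is estimated at 2.02 Å and calculated at 2.02 Å. Which of the two forming bonds is the longer, the estimate has right: C1-C7.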